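Notes to self: which bonds have to be made and broken, by atom label, in `C[c:9]1[n:10][n:3][cH:7][n:11][n:5]1.FC(F)(F)[C:2]#[CH:4]>>C[C@:9]12[N:10]=[N:3][C@H:7]([N:11]=[N:5]1)[C:2](C(F)(F)F)=[CH:4]2`?

The step drawn here, read from left to right, is a Diels-Alder reaction of an azine with an alkyne.

The left side has two molecules. `C[c:9]1[n:10][n:3][cH:7][n:11][n:5]1` is a tetrazine, a six-membered ring of four nitrogens and two carbons. Its carbons C9 and C7 stand across the ring from each other, with N10 and N3 along one side and N5 and N11 along the other. `[CH:4]#[C:2]C(F)(F)F` is a terminal alkyne whose triple bond runs between C2 and C4. The right side has one molecule, the bicyclic `C[C@:9]12[CH:4]=[C:2](C(F)(F)F)[C@H:7]([N:3]=[N:10]1)[N:11]=[N:5]2`, with C9 and C7 as its two bridgeheads and three two-atom bridges between them: N10-N3, N5-N11 and C4-C2.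

Two bonds form: C9-C4 and C7-C2. As drawn, no two bonded atoms part company, so everything else is a change of order. C9-N5, C9-N10, N3-C7 and N11-C7 each drop to a single bond. N5-N11 and N10-N3 each rise to a double bond. C4-C2 drops from a triple to a double bond.

Substituents at the reacting atoms: the methyl-bearing C9 joins the hydrogen-bearing C4, and the hydrogen-bearing C7 joins C2, which carries the trifluoromethyl group.

In this class two molecules become one; the geometries, the harmonic frequencies and the energies all come from one level, B3LYP-D3(BJ)/def2-SVP in the gas phase; for both reaction energies the reactant side's energy is taken off the product side's: a difference between the separate, relaxed molecules of the two sides; 298.15 K, every species an ideal gas at 1 atm; the entropy term means minus the temperature times the entropy of the product side less that of the reactant side, so lost entropy shows as a plus. In electronic energy the reaction energy is -46.8 kcal/mol, in free energy -29.8 kcal/mol: this step's correction comes to +17.0 kcal/mol. By itself the entropy term is +14.8 kcal/mol: of two molecules' translation and rotation only one molecule's is left in the product; the remaining +2.2 kcal/mol of the correction comes from zero-point energy and thermal enthalpy. Over all 30,148 computed steps in which two molecules become one, whatever their class, none larger than 28 non-hydrogen atoms, the middle one of the corrections is +18.1 kcal/mol; four in five stay between +16.0 kcal/mol and +19.8 kcal/mol; where no class is known, the rule by the count of molecules serves: add 18.1 kcal/mol to the electronic reaction energy and keep a margin of 2.1 kcal/mol. That margin comes from the classes counted, most of them cycloadditions, and does not hold for every class: many steps that join two molecules add only about 15 kcal/mol. Within the class, over 182 counted steps, the correction has its median at +17.7 kcal/mol; +15.7 kcal/mol to +19.3 kcal/mol holds four of five; the step told here stands inside that range. To estimate the reaction energy in free energy of a further step of this class, add 17.7 kcal/mol to its electronic reaction energy and allow a margin of 2.0 kcal/mol, and at least four in five of the counted corrections lie that near the median; such a margin covers the correction alone and says nothing of how accurate either reaction energy is. The rule by the count of molecules, worked on this step, gives -28.7 kcal/mol where the calculation has -29.8 kcal/mol: 1.1 kcal/mol apart, inside that rule's margin of 2.1 kcal/mol. The class's rule yields -46.8 kcal/mol plus 17.7 kcal/mol, that is -29.1 kcal/mol, and leaves 0.7 kcal/mol to the computed -29.8 kcal/mol: inside the class's margin of 2.0 kcal/mol; on this step the class's rule is the closer of the two.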